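What can be read off the structures before any number is asked for? The 4-nitrophenyl member starts from `C/[N+:4]([CH2-:8])=[CH:6]\c1ccc([N+](=O)[O-])cc1` and `FC[C:7]#[CH:1]`. In the first, N4 carries a methyl group and stands between the methylene end C8 and C6, which bears a hydrogen and the aryl ring. In the second, C1 is the terminal alkyne carbon with its hydrogen, and C7 bears the fluoromethyl group. The drawn product is `C[N:4]1[CH2:8][CH:1]=[C:7](CF)[C@H:6]1c1ccc([N+](=O)[O-])cc1`. Two bonds form in it, C6-C7 and C8-C1, and a five-membered ring closes. C7-C1, triple in the alkyne, is drawn double in the product, and N4-C6, double in the dipole, is drawn single. The phenyl member starts from `[CH2-]/[N+](C)=C/c1ccccc1` and the same alkyne.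

What has been changed, and where? The nitro group stands on the aryl ring, at the carbon opposite the one bonded to C6. It is attached neither to an atom that forms a bond nor to a neighbour of one.

What should so distant a group do? The forecaster reasoned that the nitro group would pull electron density out of the dipole and lower its filled frontier orbital. It reasoned that this would weaken the interaction of the dipole with the alkyne. The forecaster argued that the nitro member would also be stabilized in its ground state, with more to lose on reaching the transition state. The forecaster expected both effects to raise the barrier of the 4-nitrophenyl member. It expected the phenyl member to have the lower barrier, and it guessed the size of the gap from the place of the group on the dipole.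

Energies need a common footing: unless something else is named, barriers are counted from the separated molecules and given in electronic energy, in the gas phase, at ωB97M-V/def2-TZVP//B3LYP-D3(BJ)/def2-SVP. On the direction, the blind forecast that the phenyl member would have the lower barrier holds: the barrier in electronic energy above the separated molecules at ωB97M-V/def2-TZVP//B3LYP-D3(BJ)/def2-SVP in the gas phase for the 4-nitrophenyl member, -2.1 kcal/mol, is higher than that for the phenyl member, -4.2 kcal/mol. The blind forecast of 2.5 kcal/mol for the gap by which the phenyl member would lie below the other, both barriers taken in electronic energy above the separated molecules at ωB97M-V/def2-TZVP//B3LYP-D3(BJ)/def2-SVP in the gas phase, came out 0.4 kcal/mol too large, which counts as a hit. The difference between the two members deserves a plain statement of its own: the barrier in electronic energy above the separated molecules at ωB97M-V/def2-TZVP//B3LYP-D3(BJ)/def2-SVP in the gas phase of the 4-nitrophenyl member lies 2.1 kcal/mol above that of the phenyl member.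

What do the two transition states have to say? The aryl ring stands on C6, and the bond to ask about is C6-C7; then comes C8-C1, at the methylene end. For each, what has to be known is how far it has come. The bond orders are of Wiberg's kind, in the IAO basis, at B3LYP-D3(BJ)/def2-SVP, and the two members are about the same in the mean share of their change in bond order that the two forming bonds have made, the share of its change in bond order that C6-C7 has made, the share of its change in bond order that C8-C1 has made and the synchronicity, all at the transition state. On the place of the saddle point along the path, the transition state is early in both members.

And where does the step end, once the five-membered ring stands? The reaction energy in electronic energy between the separate, relaxed molecules of the two sides at ωB97M-V/def2-TZVP//B3LYP-D3(BJ)/def2-SVP in the gas phase for the 4-nitrophenyl member, -90.3 kcal/mol, is higher than that for the phenyl member, -92.6 kcal/mol.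

One check remains for a sceptic, on the barriers themselves: the barrier in electronic energy above the separated molecules at B3LYP-D3(BJ)/def2-SVP in the gas phase for the phenyl member, -6.1 kcal/mol, is lower than that for the 4-nitrophenyl member, -3.9 kcal/mol.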